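`CS[C:9](=[S:8])[O:2][c:7]1ccccc1>>CS[C:9]([S:8][c:7]1ccccc1)=[O:2]`

`CS[C:9](=[S:8])[O:2][c:7]1ccc(C(F)F)cc1>>CS[C:9]([S:8][c:7]1ccc(C(F)F)cc1)=[O:2]`

The two reactions drawn here belong to one class: read from left to right, each is a 1,3 shift of an aryl group from oxygen to sulfur in O-aryl thiono compounds.

One swap separates the two drawings: where the hydrogen member has a hydrogen on the ring carbon para to C7, the difluoromethyl member has a difluoromethyl group. That ring carbon stands three ring bonds away from C7, so the group sits on no reacting atom and next to none. Everything else is drawn alike. Each reactant is built around C9, a carbon with three neighbours: a methylsulfanyl group on a single bond, S8 on a double bond, and O2 on a single bond. O2 in turn carries the aryl ring through C7. For both members the change is the same. C7-S8 forms and C7-O2 breaks, so the ring leaves oxygen for sulfur. In the drawn structures O2-C9 rises to a double bond and C9-S8 drops to a single bond. The methylsulfanyl group stays on C9 throughout. Each product has C9 with a double bond to O2, a single bond to S8 and the methylsulfanyl group, and S8 now bears the ring at C7: the plain phenyl ring in the hydrogen member, the ring with its para difluoromethyl group in the difluoromethyl member.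

Both media use one set of geometries, optimised in the gas phase; the zero of both barriers is the reactant at its lowest located minimum; which barrier is the lower is said only for gaps over 1.0 kcal/mol; the barriers are given in electronic energy, all of them at B3LYP-D3(BJ)/def2-SVP.

The hydrogen member comes to a barrier of 40.4 kcal/mol in the gas phase, the difluoromethyl member to one of 39.4 kcal/mol; with 1.0 kcal/mol between the two, the barriers are too close to call.

In a conductor-like polarizable continuum model of toluene the barrier is 40.9 kcal/mol for the hydrogen member and 39.8 kcal/mol for the difluoromethyl member; between the two lies a gap of 1.1 kcal/mol, the difluoromethyl member being the lower.

The barriers move by +0.5 kcal/mol for the hydrogen member and by +0.4 kcal/mol for the difluoromethyl member between the gas phase and the conductor-like model of toluene; with its sign, as the difluoromethyl member's barrier less the hydrogen member's, the gap reads -1.0 kcal/mol and then -1.1 kcal/mol: a move of 0.1 kcal/mol.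

Across 160 counted pairs of 145 reactions in this class, the same change of medium moves a barrier by 0.2 kcal/mol in the median and a pair's gap by 0.1 kcal/mol, sizes without sign; eight of ten gaps move by 0.3 kcal/mol or less; where the gap is called in the gas phase, in 41 pairs, the order holds in the conductor-like model of toluene in 33, turns in none and is too close to call in 8; this pair is one of those counted.

If a further pair of this class is in question, take the gap in the gas phase as the estimate of the gap in the conductor-like model of toluene, usually to within 0.3 kcal/mol; a single barrier is another matter: its median move, 0.2 kcal/mol, is at least twice the gap's, 0.1 kcal/mol; what is counted is what the change of medium does to a pair's gap, not the error of the continuum model.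

Worked on this pair: a move of 0.1 kcal/mol, within the allowance of 0.3 kcal/mol; too close to call in the gas phase, the pair's order is called in the conductor-like model of toluene: the difluoromethyl member has the lower barrier.

How often such an estimate holds was counted on some computed cases of the class; for further cases it may hold less often.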